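The case under discussion is drawn as `[BH3-:5][NH3+:2].Fc1cccc(C[CH:7]=[O:8])c1>>[BH2:5][NH2:2].Fc1cccc(C[CH2:7][OH:8])c1`. On one side stands ammonia borane, `[BH3-:5][NH3+:2]`: B5 and N2 are joined directly, B5 bears three hydrogens, H5 among them, and N2 bears three hydrogens, H2 among them, with a formal negative charge on B5 and a formal positive charge on N2. On the other side stands an aldehyde, `[O:8]=[CH:7]Cc1cccc(F)c1`. Its carbonyl carbon C7 carries one hydrogen, a double bond to O8 and a methylene group. That methylene group connects the carbonyl carbon to a benzene ring of six carbons, and a fluorine stands on this ring, meta to the chain. Neither the ring nor the fluorine carries a bond that changes in the reaction as drawn.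

The changes can be read off by comparing the two sides. H5 moves from B5 to C7, and H2 moves from N2 to O8. The count of hydrogens on B5 goes from three to two, and on N2 likewise; on C7 it goes from one to two, and on O8 from none to one. The aldehyde has become the alcohol `OCCc1cccc(F)c1`, which keeps the methylene group, the ring and the fluorine as drawn. The other product is `[BH2:5][NH2:2]`, in which B5 and N2 remain joined, each with two hydrogens and with no formal charge. The equation places both transfers of hydrogen in the same step. How high is the saddle point of this step?

Each number in a solvent rests on single points at the gas-phase geometries, in electronic energy at B3LYP-D3(BJ)/def2-SVP, and is set against the gas phase; the barrier is counted from the complex of the two partners; up to 0.5 kcal/mol counts as about the same. The transfer of H5 and H2 to the aldehyde has a barrier of 9.2 kcal/mol in the gas phase in the calculation. For acetonitrile, the conductor-like model raises the barrier by 4.4 kcal/mol; SMD raises it by 6.0 kcal/mol. For toluene, the conductor-like model raises the barrier by 2.4 kcal/mol; SMD raises it by 2.7 kcal/mol. Of the two solvents in the conductor-like model, acetonitrile gives the higher barrier, by 2.0 kcal/mol. The charges are IAO charges. The named atoms are the boron B5, the nitrogen N2, the carbon C7, the oxygen O8 and the hydrogens H5 and H2; at them B5-H5 and H2-N2 break, H5-C7 and H2-O8 form, and C7-O8 drops to a single bond. Signs aside, the named atoms bear 0.12 e less charge at the transition state than at the reactant end of the path. In every 100 steps computed alike whose named atoms bear over 0.10 e less charge, signs aside, at the transition state, acetonitrile in the conductor-like model lowers the barrier in 31, raises it in 33 and leaves it about the same in 36: this step belongs to the 33 with the higher barrier; in SMD acetonitrile raises this step's barrier.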